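I begin with what the forecaster could see. The forecaster could see the structures, the bonds that change, the level, the medium and the question. What it could not see was any number from the calculation. I put myself in the same seat and read the drawing.

The step as drawn is `CC(C)(C)[N+:3](=[CH2:8])[O-:1].FC(F)[C:4]#[CH:9]>>CC(C)(C)[N:3]1[CH2:8][C:4](C(F)F)=[CH:9][O:1]1`. The step drawn here, read from left to right, is a 1,3-dipolar cycloaddition of a nitrone to an alkyne. Partner A is `[CH2:8]=[N+:3]([O-:1])C(C)(C)C`, which bears O1, N3 and C8, and partner B is `[CH:9]#[C:4]C(F)F`, which bears C4 and C9.

I go through the atoms one at a time. N3 carries the tert-butyl group and a formal positive charge. O1 carries a formal negative charge. C8 is a methylene end, double-bonded to N3. C4 bears the difluoromethyl group, and C9 is the terminal carbon with its hydrogen. Two bonds form: C8-C4 and O1-C9. I trace the product ring: N3, C8, C4, C9, O1, a ring of five atoms. C8-N3 drops to a single bond. C4-C9 is triple on the left and double in the product. That much is plain from the drawing.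

Now the forecaster's reasoning. The forecaster reasoned that the difluoromethyl group would withdraw electrons from C4. It reasoned that this pull would polarise the triple bond. The forecaster mistook C8 for the nucleophilic end, which in a nitrone is the oxygen. The forecaster expected C8 to meet the substituted carbon C4, and that bond should stay slightly longer at the transition state than O1-C9. Both distances should be long, with only partial bonding at that point. The forecaster guessed a length for each forming bond. The ring should be far from its final geometry, so the transition state should sit early on the path. The forecaster judged the alkyne to be only modestly activated. It reasoned that the lost translational and rotational freedom would add to the free-energy barrier. From that the forecaster inferred a figure for the barrier.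

I leave the forecast here and open the calculation. The path runs in one stage.

I take the forming bonds one by one. Now C8-C4. The optimised saddle point has C8-C4 measuring 2.20 Å at the transition state. The forecast of 2.25 Å for C8-C4 is 0.05 Å longer than the calculated value and counts as a hit.

Now the bond to oxygen. The same structure has O1-C9 measuring 2.06 Å. The forecast of 2.18 Å for O1-C9 is 0.12 Å longer than the calculated value and counts as a hit.

I want the finished ring for scale. At the product end I read C8-C4 measuring 1.51 Å at the product end of the path and O1-C9 measuring 1.35 Å.

Lengths alone leave me short of the bonding, so I turn to that. Here charges are IAO charges and bond orders are Wiberg bond orders in the IAO basis, at B3LYP-D3(BJ)/def2-SVP. The new bonds carry a bond order of 0.32 for C8-C4 at the transition state and a bond order of 0.35 for O1-C9. The bonds present from the start carry a bond order of 1.43 for C8-N3, a bond order of 2.47 for C4-C9 and a bond order of 1.23 for N3-O1.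

How far along is the step at the saddle point? C8-C4 has made 32% of its change in bond order, and O1-C9 has made 30% of its change in bond order. At the transition state, C8-C4 and O1-C9 are about equally far along. On average the two forming bonds stand at 31% of their change in bond order at the transition state. The blind forecast that the transition state would be early holds: the saddle point is early.

Next I look across the two partners. The gap from the HOMO of partner B to the LUMO of partner A at B3LYP-D3(BJ)/def2-SVP, 7.9 eV, is larger than the gap from the HOMO of partner A to the LUMO of partner B at B3LYP-D3(BJ)/def2-SVP, 5.9 eV. I check the flow of charge at the saddle point. Partner A has given up 0.09 e of charge at the transition state, and partner B has taken up 0.09 e of charge at the transition state.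

Energy is my final question. Unless something else is named, barriers are counted from the separated molecules and given in free energy (low modes after Grimme, 1 atm), in the gas phase, at ωB97M-V/def2-TZVP//B3LYP-D3(BJ)/def2-SVP. The balance of the whole step is a -38.5 kcal/mol reaction energy at ωB97M-V/def2-TZVP//B3LYP-D3(BJ)/def2-SVP in the gas phase, in free energy (low modes after Grimme, 1 atm), between the separate, relaxed molecules of the two sides. For the climb itself the calculation gives a 23.2 kcal/mol barrier at ωB97M-V/def2-TZVP//B3LYP-D3(BJ)/def2-SVP in the gas phase, in free energy (low modes after Grimme, 1 atm), above the separated molecules. The blind forecast of 25.0 kcal/mol for the barrier in free energy (low modes after Grimme, 1 atm) above the separated molecules at ωB97M-V/def2-TZVP//B3LYP-D3(BJ)/def2-SVP in the gas phase lies 1.8 kcal/mol over the calculated value and counts as a hit.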